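A: Start from the drawn structures. The methyl member is `C[C:5]1=[N:4][CH2:9][CH2:2][O:1]1`, a ring of five atoms, and it falls apart as `C[C:5]1=[N:4][CH2:9][CH2:2][O:1]1>>C[C-:5]=[N+:4]=[CH2:9].[O:1]=[CH2:2]`. The hydrogen member is `[N:4]1=[CH:5][O:1][CH2:2][CH2:9]1`. The only thing that differs is the group on C5.

B: Where does C5 sit relative to the reacting atoms?

A: It is one of them. C5-O1 breaks, and C5 is an end of that bond. The other bond that breaks, between C2 and C9, lies across the ring. O1 and C2 leave as `C=O`, while C5, N4 and C9 stay joined in the second fragment.

B: What would one say from the structures alone?

A: The forecaster expected a product-like transition state, since a closed ring would be traded for two fragments, one of them dipolar. The forecaster reasoned that whatever helps that fragment should also help at the saddle point. It reasoned that an alkyl group on C5 would stabilise the cumulated fragment through its polarizability beyond what it does for the ring carbon. The forecaster thought that the methyl group would also weaken the bond from C5 to the ring oxygen. It judged both effects to be limited, and so it expected the methyl member to have the lower barrier by a narrow gap.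

B: Conventions before any energy, please.

A: Throughout, energies are given in electronic energy at ωB97M-V/def2-TZVP//B3LYP-D3(BJ)/def2-SVP in the gas phase, unless something else is named, and a barrier is counted from the minimum at the reactant end of the path. On the direction: the blind forecast that the methyl member would have the lower barrier holds: the barrier in electronic energy above the minimum at the reactant end of the path at ωB97M-V/def2-TZVP//B3LYP-D3(BJ)/def2-SVP in the gas phase for the hydrogen member, 79.3 kcal/mol, is higher than that for the methyl member, 77.3 kcal/mol.

B: And the size of the difference?

A: In the calculation, the barrier in electronic energy above the minimum at the reactant end of the path at ωB97M-V/def2-TZVP//B3LYP-D3(BJ)/def2-SVP in the gas phase of the methyl member lies 2.0 kcal/mol below that of the hydrogen member. The blind forecast of 1.5 kcal/mol for the gap by which the methyl member would lie below the other, both barriers taken in electronic energy above the minimum at the reactant end of the path at ωB97M-V/def2-TZVP//B3LYP-D3(BJ)/def2-SVP in the gas phase, came out 0.5 kcal/mol too small, which counts as a hit.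

B: Now the two transition states. How are bond orders and charges defined?

A: Here by bond order is meant the Wiberg bond order in the IAO basis, by charge the IAO charge, at B3LYP-D3(BJ)/def2-SVP. As to position, the transition state is late in both members.

B: How far have the breaking bonds come in each member?

A: Computed side by side, the mean share of their change in bond order that the two breaking bonds have made at the transition state of the methyl member, 83%, is larger than that at the transition state of the hydrogen member, 75%.

B: The varied group stands on C5. What charge sits there?

A: The optimised saddle points differ there: the charge on C5 at the transition state of the methyl member, 0.17 e, is more positive than that at the transition state of the hydrogen member, 0.01 e.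

B: And the carbon of the departing fragment?

A: For C2, the charge on C2 at the transition state of the methyl member, 0.07 e, is more positive than that at the transition state of the hydrogen member, 0.04 e. Beyond that, the two members are about the same in the charge on O1 and the synchronicity, all at the transition state.

B: Where does each step end?

A: At the product end, the reaction energy in electronic energy between the minima at the two ends of the path at ωB97M-V/def2-TZVP//B3LYP-D3(BJ)/def2-SVP in the gas phase for the methyl member, 75.5 kcal/mol, is higher than that for the hydrogen member, 72.8 kcal/mol. At this level, that goes against the forecaster's guess that the methyl group would stabilise the cumulated fragment more than it does the ring.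

B: That leaves C9, the other terminus of the three-atom fragment.

A: On that atom, the charge on C9 at the transition state of the methyl member, -0.35 e, is more negative than that at the transition state of the hydrogen member, -0.29 e.

B: Does the charge on C9 go along with the barrier in this pair?

A: In this pair the lower barrier in electronic energy above the minimum at the reactant end of the path at ωB97M-V/def2-TZVP//B3LYP-D3(BJ)/def2-SVP in the gas phase goes with the more negative charge on C9 at the transition state.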